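How far along its path does the saddle point of this step lie, and does the step go with others of its kind?

Begin at the reactant end of the path, before any bond has started to change. The reaction as drawn is `COC(=O)[C:4](S(C)(=O)=O)=[N+:3]=[N-:1].N#C[C:8]#[C:2]C#N>>COC(=O)[C@@:4]1(S(C)(=O)=O)[N:3]=[N:1][C:2](C#N)=[C:8]1C#N`. The step drawn here, read from left to right, is a 1,3-dipolar cycloaddition of a diazo compound to an alkyne.

Take the left-hand molecule. C4 is the carbon of the diazo unit: it is joined to N3, and N3 is joined to the terminal nitrogen N1. The formal positive charge stands on N3 and the formal negative charge on N1. C4 bears no hydrogen. It carries two groups, a methyl ester joined through its carbonyl carbon and a methylsulfonyl group joined through sulfur.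

Now the right-hand molecule. It is a straight chain of four carbons with a nitrogen at each end. C8 and C2 are the two carbons of the central triple bond, and each of them bears one cyano group and nothing else. Both ends of the alkyne are alike as drawn, so the labels only tell them apart.

Which bonds must form? Compare the two sides of the arrow. C4 gains a partner in C8, so C4-C8 forms. N1 gains a partner in C2, so N1-C2 forms. These two new bonds tie the ends of the three-atom unit to the ends of the alkyne unit, and a ring closes.

The product holds a five-membered ring. Going round it, one meets C4, N3, N1, C2 and C8, and then C4 again. Every atom of the two molecules reappears in the product. C8-C2 is drawn as a triple bond on the left and as a double bond on the right. In the product, C4 has four single bonds: to the ester carbon, to sulfur, to N3 and to C8.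

At the reacting atoms, then, the drawing sets the ester and the methylsulfonyl group on C4, one cyano group on each of C8 and C2, and no substituent on N1.

A bond's progress is the share made of its change in Wiberg bond order from end to end of the path; the energies, electronic, in the gas phase, at B3LYP-D3(BJ)/def2-SVP, count from the complex of the two partners. This step's barrier is 21.7 kcal/mol and its reaction energy -32.7 kcal/mol. At the saddle point C4-C8 measures 2.17 Å (bond order 0.34) and N1-C2 measures 2.27 Å (bond order 0.26). The 277 steps of its class, computed alike, have a median of 26% for how far the two forming bonds have come at the saddle point, and eight of ten lie between 23% and 29%; here it is 28% on the mean: this step lies at the upper edge of that span, within a point of its end. These steps split at their median reaction energy, -44.4 kcal/mol: the more downhill half has its saddle points at a median of 25%, the other half at 28%: in this class the bonds have come less far at the saddle points of the more downhill steps; this step is of the less downhill half. Its class beside two others computed alike, in the order of their median reaction energies; each gives that median and the median of how far the bonds have come at the saddle points: this step's own class, 277 steps: -44.4 kcal/mol, 26%; 32 steps of the kind a cycloreversion of a primary ozonide to a carbonyl oxide and a carbonyl compound: -10.1 kcal/mol, 54%; 494 steps of the kind a retro-hetero-Diels-Alder loss of carbon dioxide from a 3,6-dihydro-2-pyranone to a diene: -0.4 kcal/mol, 53%. A next step of this step's class has 3 points to allow for around the class's median: eight of ten or more of its steps keep within that; less far the more downhill that next step is.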